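`C1CC1[N+:1](=[CH2:9])[O-:5].C1C[CH:7]=[CH:8]O1`

Start with what sits on the atoms that react. On the left stands a chain of three atoms, C9, N1 and O5. C9 is a bare methylene end, doubly bonded to N1. N1 carries the formal positive charge and a cyclopropyl ring. O5 is singly bonded to N1 and carries the formal negative charge. The partner is a ring of five atoms with one oxygen in it, and its double bond runs between C7 and C8. C8 is bonded directly to the ring oxygen, while C7 is bonded to a ring methylene group. The reaction as drawn is `C1CC1[N+:1](=[CH2:9])[O-:5].C1C[CH:7]=[CH:8]O1>>C1C[C@@H:7]2[CH2:9][N:1](C3CC3)[O:5][C@@H:8]2O1`. As drawn, from left to right, this step is a 1,3-dipolar cycloaddition of a nitrone to an alkene.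

Comparing the two sides of the arrow, two bonds form: C9-C7 and O5-C8. A new ring closes through C9, N1, O5, C8 and C7, and it shares C7 and C8 with the old ring. In the drawing, C9-N1 drops to a single bond and C7-C8 drops to a single bond. N1 and O5 are neutral on the right-hand side. The cyclopropyl ring is untouched as drawn, and so is the link from C8 to the ring oxygen. In the calculation the transition state is endo: the rest of the ring that holds C7 and C8 points to the side of N1, the dipole's middle atom. Along the path the bonds change in one stage.

Now for the energies along that path. Unless something else is named, barriers are counted from the complex of the two partners and given in electronic energy, in the gas phase, at B3LYP-D3(BJ)/def2-SVP. The charges are IAO charges and the bond orders are of Wiberg's kind, in the IAO basis. Look at the gaps between C9 and C7 and between O5 and C8: 24% of the way along the stretch of the path in which the bonds change, the electronic energy at B3LYP-D3(BJ)/def2-SVP in the gas phase lies 11.7 kcal/mol above the complex of the two partners; C9-C7 measures 2.33 Å (bond order 0.22), O5-C8 measures 2.35 Å (0.16).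

Where does the transition state lie? The transition state comes at 39% of the stretch of the path in which the bonds change. How high is it? The calculation gives a barrier of 14.1 kcal/mol in electronic energy above the complex of the two partners at B3LYP-D3(BJ)/def2-SVP in the gas phase. Beside it stands a barrier of 18.4 kcal/mol in electronic energy above the complex of the two partners at ωB97M-V/def2-TZVP//B3LYP-D3(BJ)/def2-SVP in the gas phase. How far have the bond changes come at that point? Judged by how far the bond changes have come at the transition state, 36% on average (under 40% early, over 60% late), the transition state is early; the per cent of the stretch says where it lies on the way, which is another measure.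

Further along the path, what do C9-C7 and O5-C8 look like? 77% of the way along the stretch of the path in which the bonds change, the electronic energy at B3LYP-D3(BJ)/def2-SVP in the gas phase lies 7.0 kcal/mol below the complex of the two partners; C9-C7 measures 1.63 Å (bond order 0.91), O5-C8 measures 1.82 Å (0.67). At 77% of that stretch the path is not yet at its end: the energy there lies 19.7 kcal/mol above the minimum at the product end of the path. The step has a -26.7 kcal/mol reaction energy in electronic energy between the minima at the two ends of the path at B3LYP-D3(BJ)/def2-SVP in the gas phase.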